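Let us start with what is drawn on the board: `Br/[CH:8]=[CH:5]/[CH:2]=[CH2:7].c1cc(C[CH:1]=[O:4])co1>>Br[C@H:8]1[CH:5]=[CH:2][CH2:7][C@@H:1](Cc2ccoc2)[O:4]1`. Bromine sits on C8, the end of the chain C8, C5, C2, C7, and C7 is a bare methylene end. On the other partner, C1 is the aldehyde carbon, doubly bonded to O4 and joined through a methylene group to the furan ring. Two bonds form, C7-C1 and C8-O4, and they close a six-membered ring in which O4 stands next to the bromine-bearing C8. Along the way C2-C5 rises to a double bond, while C1-O4, C2-C7 and C5-C8 drop to single bonds.

As drawn, from left to right, this step is a hetero-Diels-Alder reaction of a diene with a heterodienophile.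

What does a forecast from the structures alone look like? The forecaster reasoned that a simple aliphatic aldehyde should be a poor two-atom partner for a plain diene. It reasoned that the carbonyl pi bond would be hard to give up, with no second withdrawing group and no acid to help. The forecaster expected a barrier well above that of a typical activated all-carbon cycloaddition. It also reasoned that the bromine lone pairs could donate into positive character at C8, and that this would keep the barrier from being higher still. For the whole step, the forecaster expected the trade of two pi bonds for two sigma bonds to release energy. It judged that losing the strong carbonyl pi bond would make the release smaller than in an all-carbon cycloaddition.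

Before we write any energy, we fix the convention: unless something else is named, an energy here is an electronic energy at ωB97M-V/def2-TZVP on geometries from B3LYP-D3(BJ)/def2-SVP in the gas phase and a barrier is counted from the separated molecules. On that footing the calculation gives a 23.6 kcal/mol barrier above the separated molecules, in electronic energy at ωB97M-V/def2-TZVP//B3LYP-D3(BJ)/def2-SVP in the gas phase. The blind forecast of 28.0 kcal/mol for the barrier in electronic energy above the separated molecules at ωB97M-V/def2-TZVP//B3LYP-D3(BJ)/def2-SVP in the gas phase was 4.4 kcal/mol too high.

We can also count the same saddle point from a second starting point, the complex of the two partners, and there the calculation has a 26.9 kcal/mol barrier above the complex of the two partners, in electronic energy at ωB97M-V/def2-TZVP//B3LYP-D3(BJ)/def2-SVP in the gas phase. How far apart do the two zeros lie? Counted from the complex of the two partners the barrier in electronic energy at B3LYP-D3(BJ)/def2-SVP in the gas phase is 4.9 kcal/mol higher than counted from the separated molecules. The depth of the complex is no sharp number here: in a double-zeta basis close partners borrow each other's basis functions, and that lowers both the complex and the transition state by a few kcal/mol against the separated molecules.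

Now we hold every structure fixed and change only the method. With the saddle point and the minima on both sides kept as optimised at B3LYP-D3(BJ)/def2-SVP, the barrier in electronic energy above the separated molecules in the gas phase comes to 18.0 kcal/mol at B3LYP-D3(BJ)/def2-SVP, 17.1 kcal/mol at B3LYP-D3(BJ)/6-31G(d), 24.2 kcal/mol at M06-2X/def2-TZVP, 21.3 kcal/mol at ωB97X-D/def2-SVP and 23.6 kcal/mol at ωB97M-V/def2-TZVP. Taking the shifts one at a time, going from B3LYP-D3(BJ)/def2-SVP to B3LYP-D3(BJ)/6-31G(d)//B3LYP-D3(BJ)/def2-SVP, in electronic energy in the gas phase, moves the barrier, counted from the separated molecules, by 0.9 kcal/mol: the two values count as about the same. For the next one, going from B3LYP-D3(BJ)/def2-SVP to ωB97X-D/def2-SVP//B3LYP-D3(BJ)/def2-SVP, in electronic energy in the gas phase, raises the barrier, counted from the separated molecules, by 3.3 kcal/mol. And for the last, going from B3LYP-D3(BJ)/def2-SVP to M06-2X/def2-TZVP//B3LYP-D3(BJ)/def2-SVP, in electronic energy in the gas phase, raises the barrier, counted from the separated molecules, by 6.2 kcal/mol.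

Where does the step lead? The path ends on a reaction energy of -24.3 kcal/mol between the minima at the two ends of the path, in electronic energy at ωB97M-V/def2-TZVP//B3LYP-D3(BJ)/def2-SVP in the gas phase. The board also carries a reaction energy of -24.4 kcal/mol between the minima at the two ends of the path, in electronic energy at B3LYP-D3(BJ)/def2-SVP in the gas phase. The whole step delivers a reaction energy of -31.1 kcal/mol between the separate, relaxed molecules of the two sides, in electronic energy at ωB97M-V/def2-TZVP//B3LYP-D3(BJ)/def2-SVP in the gas phase. The blind forecast of -19.0 kcal/mol for the reaction energy in electronic energy between the separate, relaxed molecules of the two sides at ωB97M-V/def2-TZVP//B3LYP-D3(BJ)/def2-SVP in the gas phase was 12.1 kcal/mol too high.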